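Bonds to make and break, labels as drawn: `[H]/[N:8]=[C:5](/O)[CH2:1][CH:3]=O>>O=[CH:3][C@@:5]1(O)[NH:8][CH2:1]1`. A carbon-carbon bond forms, a carbon-nitrogen bond forms, a carbon-carbon bond breaks and a carbon-nitrogen double bond becomes a single bond: this pattern the step shares with the other members of its class, steps that start from one molecule, all from a public data set, all recomputed alike. For the class it counts which bonds change and which of them share an atom, nothing else in the molecule; no member has more than 10 non-hydrogen atoms.

C5-C3 and C1-N8 form, C1-C3 breaks, and C5-N8 drops to a single bond. The reactant is a neutral open chain, and I read it from the nitrogen end. N8 carries one hydrogen and is double-bonded to C5. C5 carries a hydroxyl group and is joined to C1, a methylene carbon. C1 is joined to C3, the carbon of an aldehyde group, with its own hydrogen and its double-bonded oxygen. That makes the molecule an imidic acid with a methylene carbon between C5 and the aldehyde group. The four atoms that matter here are N8, C5, C1 and C3. At the saddle point the reacting atoms C1, C3, C5 and N8 form a ring of four atoms. The product is an aziridine, with a three-membered ring of C5, N8 and C1. C5 is now a stereocentre in the ring, bearing the hydroxyl group and C3, which is the aldehyde carbon of a substituent on the ring. N8 is a ring nitrogen with its hydrogen, and C1 is a ring methylene.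

Both barriers are electronic energies in the gas phase, counted from the minimum at the reactant end of the path, on geometries from B3LYP-D3(BJ)/def2-SVP. Between B3LYP-D3(BJ)/def2-SVP and ωB97M-V/def2-TZVP this step's barrier moves by -2.7 kcal/mol: from 97.3 kcal/mol to 94.6 kcal/mol. The class's own record, 101 steps computed alike: a median move of -0.3 kcal/mol, eight of ten from -3.8 kcal/mol to +4.2 kcal/mol: this step lies inside that span. The class's median move is small, -0.3 kcal/mol, so it is the allowance that counts; take the barrier at B3LYP-D3(BJ)/def2-SVP of a next step computed alike and add the median of its class; the barrier at ωB97M-V/def2-TZVP should lie within 4.5 kcal/mol of that: eight of ten or more of the counted steps lay inside. 2.7 kcal/mol is this step's miss with nothing added, 2.4 kcal/mol its miss with the median added (97.3 kcal/mol gives 97.0 kcal/mol, against 94.6 kcal/mol at ωB97M-V/def2-TZVP); the second is within the allowance. The 101 steps counted include this step.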